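The cyclopropyl member is `c1cc([C:8]#[N+:3][S-:9])ccc1C1CC1.Br[C:6]#[CH:5]>>Br[c:6]1[c:8](-c2ccc(C3CC3)cc2)[n:3][s:9][cH:5]1`, and the formyl member is `O=Cc1ccc([C:8]#[N+:3][S-:9])cc1.Br[C:6]#[CH:5]>>O=Cc1ccc(-[c:8]2[n:3][s:9][cH:5][c:6]2Br)cc1`. One class holds both reactions shown: taken from left to right as drawn, either one is a 1,3-dipolar cycloaddition of a nitrile sulfide to an alkyne.

Both reactions share one molecule on the left-hand side, `[CH:5]#[C:6]Br`, an alkyne with bromine on C6 and hydrogen on C5. Both also share the labelled chain of the other molecule, in which C8 is triple-bonded to N3, N3 carries a formal positive charge and S9 a formal negative charge. This chain is joined to a benzene ring through C8. In each member the left-hand side holds two separate molecules, and the right-hand side holds one, with a five-membered ring made of C8, N3, S9, C5 and C6. Two bonds are new on the right-hand side: C8-C6 and S9-C5. In the ring, C6 bears the bromine and is bonded to C8, which bears the benzene ring, while C5 bears the hydrogen and is bonded to S9. No atom leaves either reaction, and the formal charges on N3 and S9 are gone. C8-N3 and C6-C5, drawn as triple bonds on the left-hand side, are ring bonds on the right-hand side. One group separates the members: a cyclopropyl ring in the cyclopropyl member, a formyl group in the formyl member. This group is on no labelled atom and next to none. On both sides of each reaction it stands further off, on the benzene ring, para to the carbon that bears C8.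

The same structures, those optimised in the gas phase, are used in both media; the level B3LYP-D3(BJ)/def2-SVP and electronic energy are common to the four reaction energies; a reaction energy is, for both members, the difference between the separate, relaxed molecules of the two sides, left-hand side subtracted from right-hand side; lower means further towards the negative; at 1.0 kcal/mol or less apart, two reaction energies are too close to call. The cyclopropyl member has a reaction energy of -82.3 kcal/mol in the gas phase, the formyl member one of -83.6 kcal/mol; the two differ by 1.3 kcal/mol, with the formyl member the lower. In a conductor-like polarizable continuum model of acetonitrile the cyclopropyl member shows a reaction energy of -79.1 kcal/mol, the formyl member one of -80.8 kcal/mol; the two differ by 1.7 kcal/mol, with the formyl member the lower. Subtracting the cyclopropyl member's reaction energy from the formyl member's gives the energy of a formal exchange: the formyl member's reaction forwards, the cyclopropyl member's backwards. As the medium changes, the cyclopropyl member's reaction energy shifts by +3.2 kcal/mol, the formyl member's by +2.8 kcal/mol; the difference reads -1.3 kcal/mol in the gas phase and -1.7 kcal/mol in the conductor-like model of acetonitrile and so changes by 0.4 kcal/mol. Within the class (363 counted pairs from 281 reactions), this change of medium shifts a reaction energy by 3.5 kcal/mol and the difference within a pair by 0.4 kcal/mol, median sizes; in eight pairs out of ten the difference changes by at most 1.0 kcal/mol; ranking is possible in the gas phase for 186 pairs: in the conductor-like model of acetonitrile the ranking comes out the same in 168, opposite in 6, too close to call in 12; this pair was itself counted. In the case of one more pair from this class, carry the difference in the gas phase over unchanged; eight times out of ten the difference in the conductor-like model of acetonitrile lies within 1.0 kcal/mol of that; the lower member stays the lower in 168 of 186 pairs that can be ranked; single reaction energies are shifted at least twice as much, 3.5 kcal/mol against 0.4 kcal/mol in the median; what is measured is the change of medium, not the error of the continuum model. In this pair the difference changes by 0.4 kcal/mol, within the rule's 1.0 kcal/mol; the formyl member stays the lower member, in the gas phase and in the conductor-like model of acetonitrile.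

How often such an estimate holds was counted on some computed cases of the class; for further cases it may hold less often.

On the same geometries the more reliable ωB97M-V/def2-TZVP gives gas-phase reaction energies of -89.2 kcal/mol for the cyclopropyl member and -91.4 kcal/mol for the formyl member.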